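What course does the step `CO/[C:5](=[CH:2]\CCCC[CH:6]=[CH2:8])[CH:1]=[CH2:9]>>CO[C:5]1=[CH:1][CH2:9][CH2:8][C@H:6]2CCCC[C@@H:2]21` take, and how high is its barrier?

A methoxy group sits on C5, and C5 stands between C2 and C1. C2 carries a chain of four methylene groups that runs to C6. C6 is double-bonded to the methylene end C8, and C1 is double-bonded to the methylene end C9. The product as drawn holds two six-membered rings that share one bond. Two bonds form, C2-C6 and C9-C8. C5-C1 rises to a double bond, while C2-C5, C1-C9 and C6-C8 each drop to a single bond.

The step drawn here, read from left to right, is an intramolecular Diels-Alder reaction.

The forecaster reasoned that the alkene at C6 and C8 lacked any acceptor and that the polarization would be weak. Both new bonds should therefore develop at one saddle point, and the path should run in a single stage. The forecaster reasoned that C9 and C8 were open terminal carbons and that the tethered pair C2 and C6 would lag. It expected C9-C8 to change before C2-C6. The forecaster expected the unactivated alkene to push the barrier up and the methoxy group and the tether to bring it down somewhat. It expected a transition state midway between reactant and product.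

For the path itself, unless the sentence names something else, read every energy as electronic energy at B3LYP-D3(BJ)/def2-SVP in the gas phase and every barrier as measured from the minimum at the reactant end of the path. In what follows, by bond order is meant the Wiberg bond order in the IAO basis, by charge the IAO charge. The blind forecast that the path would run in one stage holds: the path has a single stage.

Where does the transition state lie? The transition state lies at 43% of the stretch of the path in which the bonds change. The bonds to look at are C2-C6 and C9-C8. At 43% of the stretch of the path in which the bonds change, the electronic energy at B3LYP-D3(BJ)/def2-SVP in the gas phase is 13.8 kcal/mol above the minimum at the reactant end of the path, with C2-C6 at 2.33 Å (bond order 0.31), C9-C8 at 2.29 Å (0.34).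

How far have the two forming bonds come at that point? The blind forecast that the transition state would be central does not hold: early or late is judged here by the bond orders: on average the two forming bonds have come 32% of their way at the transition state (early under 40%, late over 60%), which makes it early; the place on the way, in per cent of the stretch, is a second measure.

Do the two bonds change together or one after the other? At the transition state, C9-C8 and C2-C6 are about equally far along. As for the sequence, the blind forecast that C9-C8 would change before C2-C6 along the path has the numbers leaning its way: they put C9-C8 slightly ahead, mainly past the transition state, though not by enough on every measure for a firm call.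

How high is the barrier? The calculation gives a 19.3 kcal/mol barrier at ωB97M-V/def2-TZVP//B3LYP-D3(BJ)/def2-SVP in the gas phase, in electronic energy, above the minimum at the reactant end of the path, beside a 13.8 kcal/mol barrier at B3LYP-D3(BJ)/def2-SVP in the gas phase, in electronic energy, above the minimum at the reactant end of the path. The blind forecast of 27.0 kcal/mol for the barrier in electronic energy above the minimum at the reactant end of the path at B3LYP-D3(BJ)/def2-SVP in the gas phase proved 13.2 kcal/mol too high.

Further along the path, C2-C6 and C9-C8 are again the bonds to read. At 77% of the stretch of the path in which the bonds change, the electronic energy at B3LYP-D3(BJ)/def2-SVP in the gas phase is 6.9 kcal/mol below the minimum at the reactant end of the path, with C2-C6 at 1.99 Å (bond order 0.77), C9-C8 at 1.89 Å (0.84).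

The point at 77% of that stretch is not the path's end: its energy stands 39.8 kcal/mol above the minimum at the product end of the path. The calculation finds a reaction energy of -46.7 kcal/mol at B3LYP-D3(BJ)/def2-SVP in the gas phase, in electronic energy, between the minima at the two ends of the path.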